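`Cl/[CH:5]=[CH:1]\[CH2:2][O:7][CH:8]=[CH2:6]`

Chlorine sits on C5, which also carries one hydrogen and is double-bonded to C1. C1 carries one hydrogen and is bonded to C2, a methylene carbon attached to the ether oxygen O7. On the other side of O7 comes C8, which has one hydrogen and is double-bonded to C6, a bare methylene end. Across the double bond between C5 and C1, the chlorine and C2 are drawn cis. Apart from hydrogens, the chlorine is the one substituent on this chain, and it stands on a carbon that gains a new partner in the reaction.

Note for later: the starting material is `C=COC/C=C\Cl`, an ether with an alkene in each arm. One arm ends in the chlorine-bearing carbon, the other in a methylene carbon. With labels, the whole change is `Cl/[CH:5]=[CH:1]\[CH2:2][O:7][CH:8]=[CH2:6]>>Cl[C@H:5]([CH2:6][CH:8]=[O:7])[CH:1]=[CH2:2]`.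

C6-C5 forms, joining the two alkene ends, while O7-C2 breaks and cuts the ether linkage. The remaining bonds shift around the chain: C8-O7 rises to a double bond, C2-C1 rises to a double bond, and C6-C8 and C1-C5 each drop to a single bond. Going around, C5, C1, C2, O7, C8 and C6 make up the ring of six atoms at the transition state, a chair.

The product is `[CH2:2]=[CH:1][C@H:5](Cl)[CH2:6][CH:8]=[O:7]`, an open-chain aldehyde. O7 is now the carbonyl oxygen on C8, and C8 keeps its hydrogen. C6 is a methylene link between C8 and C5. C1 and C2 form a new alkene, with C2 as its methylene end. C5 is a stereocentre carrying chlorine, hydrogen, C6 and C1, and the chlorine ends up on this carbon, where the aldehyde arm meets the alkene arm.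

A card of this reaction's class is counted over 51 reactions that we have computed ourselves, each with a path that joins its two ends; each is, as drawn, a Claisen-type [3,3]-sigmatropic rearrangement of an allyl vinyl or allyl aryl ether, sulfide or amine; all of them are computed here along the path that passes through a chair-shaped saddle point, start from a 6-substituted allyl vinyl ether, and vary in the (Z) group on the end carbon of the allyl part. Energies are electronic energies at ωB97M-V/def2-TZVP//B3LYP-D3(BJ)/def2-SVP in the gas phase; a barrier counts from the minimum at the reactant end of the path. The card's median barrier is 32.1 kcal/mol, and eight of ten of its barriers lie between 31.1 kcal/mol and 34.0 kcal/mol. As an estimate for a member left out, the median of the others has a mean absolute error of 1.0 kcal/mol; for 96% of the members it lies within two kcal/mol. Made without this reaction, the estimate is 32.1 kcal/mol. Computed for this reaction itself, the barrier is 34.1 kcal/mol. That lies at the upper edge of the span of the card's middle eight tenths. At 2.0 kcal/mol too low, the estimate's miss is larger than the card's mean error of 1.0 kcal/mol. At the saddle point, for C6-C5 the card's middle eight tenths run from 2.35 Å to 2.44 Å, the card's estimate is 2.40 Å, the calculated length 2.36 Å; for O7-C2 the card's middle eight tenths run from 1.90 Å to 2.01 Å, the card's estimate is 1.96 Å, the calculated length 1.94 Å. By how far its bonds have changed, this is a central transition state.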